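Question: how does the open chain in `FC(F)(F)O/[CH:2]=[CH:8]/[CH:9]=[CH:3]/CCC[CH:1]=[CH2:4]>>FC(F)(F)O[C@H:2]1[CH2:4][C@H:1]2CCC[C@H:3]2[CH:9]=[CH:8]1` close to its two rings, and how high is the barrier on the way?

C2 carries the trifluoromethoxy group and is double-bonded to C8. C9 is double-bonded to C3, and a single bond joins C8 to C9. C3 bears a tether of three methylene carbons that ends at C1, and C1 is double-bonded to the terminal carbon C4. The product as drawn holds a five-membered ring fused to a six-membered ring. C3-C1 forms and C2-C4 forms, C9-C8 rises to a double bond, and C3-C9, C8-C2 and C1-C4 drop to single bonds. The step drawn here, read from left to right, is an intramolecular Diels-Alder reaction.

The forecaster judged that the oxygen of the trifluoromethoxy group would enrich the diene only mildly. The forecaster reasoned that the tether would pull C3 and C1 together, so that C3-C1 should change ahead of C2-C4. It expected both bonds to form in a single passage, with one transition state and no intermediate. The forecaster inferred a value for the barrier from the plain alkene, the weak donation from oxygen and the help of the tether. The forecaster reasoned that trading two pi bonds for two sigma bonds would make the step clearly exothermic, and it expected a central transition state.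

For the path itself, what follows is electronic energy at B3LYP-D3(BJ)/def2-SVP in the gas phase, with each barrier counted from the minimum at the reactant end of the path, wherever nothing else is named. Charges are IAO charges and bond orders are Wiberg bond orders in the IAO basis. As for C3-C1 and C2-C4, once 25% of the stretch of the path in which the bonds change lies behind, the electronic energy at B3LYP-D3(BJ)/def2-SVP in the gas phase has come to 13.9 kcal/mol above the minimum at the reactant end of the path; C3-C1 measures 2.49 Å (bond order 0.12), C2-C4 measures 2.40 Å (0.15).

Where does the transition state lie? The transition state comes at 45% of the stretch of the path in which the bonds change. The blind forecast that the transition state would be central does not hold: at the transition state the two forming bonds stand, on average, at 36% of their change in bond order; under 40% counts as early and over 60% as late, so it is early; the per cent of the stretch measures something else, the place on the way.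

How high is the barrier? The calculation finds a 23.7 kcal/mol barrier above the minimum at the reactant end of the path, in electronic energy at ωB97M-V/def2-TZVP//B3LYP-D3(BJ)/def2-SVP in the gas phase. Beside it stands an 18.1 kcal/mol barrier above the minimum at the reactant end of the path, in electronic energy at B3LYP-D3(BJ)/def2-SVP in the gas phase. The blind forecast of 25.0 kcal/mol for the barrier in electronic energy above the minimum at the reactant end of the path at B3LYP-D3(BJ)/def2-SVP in the gas phase came out 6.9 kcal/mol too high.

Now the sequence. C3-C1 is half changed at 55% of the stretch of the path in which the bonds change, and C2-C4 is half changed at 52% of that stretch. The blind forecast that C3-C1 would change before C2-C4 along the path stays open: the calculation does not settle it. On the course of the path as a whole, the forecast that the path would run in one stage holds: along the path the bonds change in one stage.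

For C3-C1 and C2-C4 again, once 97% of the stretch of the path in which the bonds change lies behind, the electronic energy at B3LYP-D3(BJ)/def2-SVP in the gas phase has come to 22.4 kcal/mol below the minimum at the reactant end of the path; C3-C1 measures 1.73 Å (bond order 0.91), C2-C4 measures 1.63 Å (0.95). The point at 97% of that stretch is not the path's end: its energy stands 15.2 kcal/mol above the minimum at the product end of the path. The step has a -37.6 kcal/mol reaction energy between the minima at the two ends of the path, in electronic energy at B3LYP-D3(BJ)/def2-SVP in the gas phase.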